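On seeing `C1Oc2c(c(nc(C)n2)/[NH+:8]=[C:4](\C)c2ccc(F)cc2)N=C1c1ccc(Br)cc1.C[c:2]1[cH:5]cc[nH:7]1.c1c(OP([O-])(Oc2ccccc2)=O)cccc1>>C[C:2]1=[NH+:7]C=C[C@@H:5]1[C@@:4]([NH:8]c1c2N=C(COc2nc(n1)C)c1ccc(Br)cc1)(C)c1ccc(cc1)F.O(P([O-])(Oc1ccccc1)=O)c1ccccc1`, the forecaster thought of an iminium ion under attack by the pyrrole, with the diphenyl phosphate organising the pair.

In kind, the step is an addition of an indole or pyrrole to an iminium ion, with a phosphate beside both.

As drawn, one new bond forms, C4-C5, between the iminium carbon and the ring carbon beside the methyl-bearing C2. In the reactant the positive charge is drawn on N8, and in the product it is drawn on N7.

How high should the barrier be? The forecaster reasoned that several features would raise it. A quaternary centre would form at C4, and the forecaster judged C5 less nucleophilic than the free ring carbon next to N7. It reasoned that attack would cost the pyrrole ring its aromatic character. It also reasoned that the phosphate should bind the proton on N8 strongly and weaken the electrophile. The forecaster thought the pyrimidine ring on N8 should make the iminium a strong electrophile. The forecaster expected the attraction of the phosphate to the hydrogen on N7 to help. The forecaster concluded with an estimate for the barrier.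

What should the forming bond look like at the transition state? The forecaster reasoned that a step giving up aromatic character and probably running uphill should have a fairly late transition state. It also thought that the strong electrophile and the fully substituted C4 should keep C4-C5 somewhat long.

Now the calculation. OrbMol v2 (a neural network potential) produced the coordinates and energies. Gas-phase electronic energy is meant, measured from the path's first minimum, save where noted; at the start of the path the molecules lie together as one complex.

For this step the computation yields a 15.9 kcal/mol barrier. The blind guess of 15.0 kcal/mol for the barrier proved 0.9 kcal/mol too low. The path was followed from one initial conformer.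

The step comes with a reaction energy of 9.5 kcal/mol, between the two end minima, where the products remain together as an ion pair.

Next come the bonds at the transition state. The bond orders are of Wiberg's kind, from GFN2-xTB. Around C4 the saddle point shows a bond order of 0.33 for C4-C5 at the saddle and a bond order of 1.32 for C4-N8. In the ring the same structure has a bond order of 1.26 for C5-C2 and a bond order of 1.40 for C2-N7.

The length of the forming bond is the remaining question. The product carries C4-C5 measuring 1.60 Å at the product end, and the saddle point carries C4-C5 at 2.15 Å in the transition state. The forecast of 2.05 Å for C4-C5 turned out 0.10 Å too short. The potential was trained to match ωB97M-V with def2-TZVPD. To match DFT on like steps, the energy of the saddle point was raised by four tenths of a kcal/mol.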